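`[Rh+2:7]<-1<-2<-3<-4(<-[cH]5[cH-]4[cH]3[cH]1[cH]52)([O:4]C(=[O:6])C(C)(C)C)<-[n:2]1c(ccnc1[NH:5]c1cc(cc(C)c1)C)-c1[cH:1]c(C)oc1C`

Next to Rh7 sit a pyrimidine, held through N2, with a furan hanging from the pyrimidine carbon beside N2. That furan carries a methyl on each carbon beside its oxygen, and C1, which holds H1, stands between the carbon joined to the pyrimidine and one of those methyl-bearing carbons. On the other side of N2 the pyrimidine carries an amine, whose nitrogen holds H5 and a dimethylphenyl ring. Here is the step: `[Rh+2:7]<-1<-2<-3<-4(<-[cH]5[cH-]4[cH]3[cH]1[cH]52)([O:4]C(=[O:6])C(C)(C)C)<-[n:2]1c(ccnc1[NH:5]c1cc(cc(C)c1)C)-c1[cH:1]c(C)oc1C>>[Rh+2:7]<-1<-2<-3<-45(<-[cH]6[cH]4[cH]1[cH-]3[cH]62)(<-[O:4]=C([OH:6])C(C)(C)C)<-[n:2]1c([NH:5]c2cc(cc(c2)C)C)nccc1-c1c(C)oc([c:1]15)C`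

The ligands of Rh7 at the start include cyclopentadienyl and pivalate. O4 sits on the metal, and O6 shares its carboxyl carbon, beside a tert-butyl group. At the start C1 is within reach of Rh7, a contact that is not drawn. The step is a carbon-hydrogen cleavage at rhodium in which a bound carboxylate takes the hydrogen. In the drawing Rh7-C1 and H1-O6 form while C1-H1 breaks. At the end the acid stays on the metal through O4. Behind the geometries and energies stands OrbMol v2, a neural network potential. The start is the form with one arm of the carboxylate free, and the cost of getting there from the chelate is left out.

Given the structures, the kind of step and a remark on the starting form, and no number, the forecaster reasoned that much of the cost of positioning the furan had already been paid, leaving only the concerted shift of the proton from C1 to the free oxygen O6. It judged that the bare ring donated less than a permethylated ring, leaving rhodium hungrier for electrons, that the positive charge further acidified the carbon-hydrogen bond, and that pivalate was a fairly strong internal base, all pointing to a low barrier. Against that it weighed the methyl beside C1 crowding the metal, and the other methyl pushed against the pyrimidine as the new metal ring drew furan and pyrimidine toward one plane, and it settled on a moderate barrier. For the energy of the step it set the new rhodium-carbon and oxygen-hydrogen bonds against the lost carbon-hydrogen bond, the weaker hold of a neutral acid on the cation and some added strain, and it judged that these roughly cancelled, leaving the step slightly downhill. It pictured a saddle roughly central for the proton transfer, with the rhodium-carbon bond already well formed.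

OrbMol v2 aims to copy ωB97M-V/def2-TZVPD; a small network taught at this level on like steps corrected its electronic energies. The complex is a singly charged cation, computed without a counterion. The measure is gas-phase electronic energy, from the first minimum. The step passes over a barrier of 8.0 kcal/mol. The barrier rests on one initial conformer. For the barrier the forecast came to 10.0 kcal/mol, 2.0 kcal/mol too high. The step ends 7.5 kcal/mol below its start. On end minus start the forecaster said -1.0 kcal/mol, which is 6.5 kcal/mol too high. Electronic energies hold no zero-point energy, and a hydrogen moves in this step.

How far has H1 travelled at the top? C1-H1 is 1.08 Å before the step and 1.27 Å at the saddle. At the transition state H1-O6 is 1.38 Å, after the step 0.99 Å. The angle C1-H1-O6 is 173° at the saddle point. The guess for C1-H1 in the transition state, 1.33 Å, ended up 0.06 Å too long.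

How far along is the metal? At the transition state Rh7-C1 measures 2.14 Å; it is 2.33 Å before the step and 2.02 Å after the step. For Rh7-C1 at the transition state the forecast was 2.19 Å, 0.05 Å too long. The new ring runs through Rh7, N2, the pyrimidine carbon, the furan carbon and C1. At the transition state the angle N2-Rh7-C1 is 77°, after the step 78°. Rh7-N2 is 2.12 Å before the step, 2.11 Å in the transition state and 2.12 Å after the step. On the pivalate side, Rh7-O4 runs from 2.03 Å through 2.08 Å at the saddle to 2.14 Å. The amine gives the last atom to follow. The distance H5···O4 moves from 2.0 Å through 2.1 Å at the saddle to 2.4 Å.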